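`COC(=O)[CH:3]=[N+:4]=[N-:5].C[C:7]#[C:8]c1ccoc1`

The ring in which the bonds change holds five atoms, C3, N4, N5, C7 and C8, and the reaction that closes it is drawn as `COC(=O)[CH:3]=[N+:4]=[N-:5].C[C:7]#[C:8]c1ccoc1>>COC(=O)[C@H:3]1[N:4]=[N:5][C:7](C)=[C:8]1c1ccoc1`. The step drawn here, read from left to right, is a 1,3-dipolar cycloaddition of a diazo compound to an alkyne. In the diazo compound `COC(=O)[CH:3]=[N+:4]=[N-:5]`, C3 carries one hydrogen and the ester group and is bonded to N4, which bears the formal positive charge; the terminal N5 bears the formal negative charge. In the alkyne `C[C:7]#[C:8]c1ccoc1`, C7 carries a methyl group, C8 carries a furan ring, and a triple bond joins the two carbons. The atoms C3, N4 and N5 stand in a row, so the ends of that row, C3 and N5, are the atoms that bind to C8 and C7. Two bonds form: C3-C8 links the ester-bearing carbon to the ring-bearing carbon of the alkyne, and N5-C7 links the terminal nitrogen to the methyl-bearing carbon. C3-N4 drops to a single bond. C8-C7, a triple bond in the alkyne, is a double bond in the product `COC(=O)[C@H:3]1[N:4]=[N:5][C:7](C)=[C:8]1c1ccoc1`, where a double bond also joins N4 and N5. The ester group stays on C3, the methyl group on C7 and the furan ring on C8. At the transition state the arrangement is s-cis: the non-reacting carbonyl group on C3 has its oxygen on the same side of its bond to C3 as the double bond C3-N4.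

The setting, unless another is named: electronic energy, B3LYP-D3(BJ)/def2-SVP, the gas phase, with a barrier measured from the complex of the two partners. By bond order is meant the Wiberg bond order in the IAO basis, by charge the IAO charge. The path runs in one stage. The two bonds to read are C3-C8 and N5-C7. 1% of the way along the stretch of the path in which the bonds change, the electronic energy at B3LYP-D3(BJ)/def2-SVP in the gas phase lies 15.7 kcal/mol above the complex of the two partners; C3-C8 measures 2.63 Å (bond order 0.05), N5-C7 measures 2.52 Å (0.06). Where does the transition state lie? The transition state comes at 34% of the stretch of the path in which the bonds change. How high must the energy climb to reach it? The calculation gives a barrier of 25.3 kcal/mol above the complex of the two partners, in electronic energy at B3LYP-D3(BJ)/def2-SVP in the gas phase. Beside it stands a barrier of 27.6 kcal/mol above the complex of the two partners, in electronic energy at ωB97M-V/def2-TZVP//B3LYP-D3(BJ)/def2-SVP in the gas phase. How far have the two forming bonds come at the transition state? Early or late is judged here by the bond orders: on average the two forming bonds have come 29% of their way at the transition state (early under 40%, late over 60%), which makes it early; the place on the way, in per cent of the stretch, is a second measure. C3-C8 and N5-C7 are again the distances to read at this saddle point. 34% of the way along the stretch of the path in which the bonds change, the electronic energy at B3LYP-D3(BJ)/def2-SVP in the gas phase lies 25.3 kcal/mol above the complex of the two partners; C3-C8 measures 2.28 Å (bond order 0.29), N5-C7 measures 2.17 Å (0.32). From the point at 34% of that stretch the energy has 63.6 kcal/mol yet to fall to the minimum at the product end of the path. The whole step carries a -38.3 kcal/mol reaction energy between the minima at the two ends of the path, in electronic energy at B3LYP-D3(BJ)/def2-SVP in the gas phase.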